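How high is the barrier when this pyridyl-bearing chain closes to a ring, and what does its transition state look like?

Let us start with what the forecaster could see, and what it could not. It had the two structures, the bonds that change, the level of theory and the medium in front of it, and it had no number from the calculation. Put yourself in the same seat and read the drawing: `c1cncc(/[CH:8]=[CH:2]\[CH:7]=[CH:4]/[CH:9]=[CH2:6])c1>>c1cncc([C@H:8]2[CH2:6][CH:9]=[CH:4][CH:7]=[CH:2]2)c1`.

As drawn, from left to right, this step is a 6 pi electrocyclic ring closure.

Take the left side atom by atom. A pyridyl group stands on C8, and from C8 a chain of six carbons runs through C2, C7, C4 and C9 out to the methylene end at C6. Double bonds are drawn at C2-C8, C4-C7 and C6-C9, with single bonds at C7-C2 and C9-C4 between them. Now the right side. C6-C8 forms and joins the two ends of the chain. C2-C8 drops to a single bond, and so do C4-C7 and C6-C9. C7-C2 rises to a double bond, and so does C9-C4. The product as drawn holds a carbon ring of six atoms with two double bonds in it. The pyridyl group now stands on a ring carbon that carries one hydrogen and is a stereocentre. That is all the drawing says, and the rest has to be reasoned.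

The forecaster reasoned that the pyridyl group would be conjugated with the neighbouring double bond in the reactant. It reasoned that closure would remove that conjugation and that the barrier should go up somewhat against the unsubstituted parent. It judged the effect to be small, since the pyridyl group should also stabilize radical-like character at C8 in the transition state. It expected a barrier somewhat above the parent value. For the shape, the forecaster thought that the timing should be rather symmetric. It expected the two chain ends to approach to a distance short of a bond yet inside van der Waals contact. It expected the double bonds to be about midway through their shift. It concluded that the transition state would be central.

Now let us turn to the calculation. Energies are given in electronic energy at B3LYP-D3(BJ)/def2-TZVP//B3LYP-D3(BJ)/def2-SVP in the gas phase and a barrier is counted from the reactant at its lowest located minimum, unless something else is named. The path has a single stage. Along that path the reactant has to pass a barrier that comes to 31.4 kcal/mol in electronic energy above the reactant at its lowest located minimum at B3LYP-D3(BJ)/def2-TZVP//B3LYP-D3(BJ)/def2-SVP in the gas phase. The blind forecast of 32.0 kcal/mol for the barrier in electronic energy above the reactant at its lowest located minimum at B3LYP-D3(BJ)/def2-TZVP//B3LYP-D3(BJ)/def2-SVP in the gas phase proved 0.6 kcal/mol too high, which counts as a hit. Past the saddle point the path ends at the product, with a reaction energy of -10.6 kcal/mol in electronic energy between the reactant and the product, each at its lowest located minimum at B3LYP-D3(BJ)/def2-TZVP//B3LYP-D3(BJ)/def2-SVP in the gas phase.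

Next, the geometry of the saddle point. The optimised structure has C6-C8 at 2.32 Å at the transition state. The forecast of 2.20 Å for C6-C8 proved 0.12 Å too short, which counts as a hit. In the finished ring the calculation has C6-C8 at 1.55 Å at the product end of the path.

A length is one view of the new bond, and the bond orders give another. Bond orders are Wiberg bond orders in the IAO basis and charges are IAO charges, at B3LYP-D3(BJ)/def2-SVP. How far has each bond come at the saddle point? The new bond shows a C6-C8 bond order of 0.39 at the transition state. C6-C8 stands at 38% of its change in bond order. The three bonds of the old pattern show a C6-C9 bond order of 1.47, a C4-C7 bond order of 1.39 and a C2-C8 bond order of 1.39. The two bonds of the new pattern show a C9-C4 bond order of 1.45 and a C7-C2 bond order of 1.47.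

So where on the path does this transition state stand? The blind forecast that the transition state would be central does not hold: this is an early transition state. This step's reaction energy is better taken from ωB97M-V/def2-TZVP, which on the same geometries gives -18.4 kcal/mol.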